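The ring in which the bonds change has six reacting atoms at the saddle point, and they can be picked out of the reaction as drawn: `Fc1ccc([C:4]([CH:9]=[CH2:1])=[CH2:2])cc1.FC[CH:3]=[O:5]>>FC[C@@H:3]1[CH2:1][CH:9]=[C:4](c2ccc(F)cc2)[CH2:2][O:5]1`. Four of them, C1, C9, C4 and C2, belong to the diene `[CH2:1]=[CH:9][C:4](=[CH2:2])c1ccc(F)cc1`. The other two, C3 and O5, belong to the aldehyde `[O:5]=[CH:3]CF`, which carries a fluorine on the carbon next to C3. Two bonds form, C1-C3 and C2-O5. C1-C9, C4-C2 and C3-O5 each drop to a single bond, and C9-C4 rises to a double bond. The transition state is endo. As drawn, from left to right, this step is a hetero-Diels-Alder reaction of a diene with a heterodienophile.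

As a synthetic chemist, I want a height for this step, and I want to see how much that height depends on the level behind it. The saddle point and the minima on both sides were optimised at B3LYP-D3(BJ)/def2-SVP, and every other level here is a single point on those geometries. How high is the barrier on these structures? What is the reaction energy? How far do those two numbers differ from level to level?

The level is B3LYP-D3(BJ)/def2-SVP in the gas phase, the energies are given in electronic energy and a barrier is counted from the separated molecules, unless something else is named. For the climb to the saddle point, the calculation gives a 14.7 kcal/mol barrier in electronic energy above the separated molecules at B3LYP-D3(BJ)/def2-SVP in the gas phase. The step as a whole comes to a reaction energy of -32.1 kcal/mol in electronic energy between the separate, relaxed molecules of the two sides at B3LYP-D3(BJ)/def2-SVP in the gas phase.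

Now for the single points on those same structures. I start with B3LYP-D3(BJ)/def2-TZVP, where the method keeps its name and the basis set is swapped. That single point yields a 19.3 kcal/mol barrier in electronic energy above the separated molecules at B3LYP-D3(BJ)/def2-TZVP//B3LYP-D3(BJ)/def2-SVP in the gas phase. For the whole step, it has a reaction energy of -24.3 kcal/mol in electronic energy between the separate, relaxed molecules of the two sides at B3LYP-D3(BJ)/def2-TZVP//B3LYP-D3(BJ)/def2-SVP in the gas phase. From B3LYP-D3(BJ)/def2-SVP to B3LYP-D3(BJ)/def2-TZVP//B3LYP-D3(BJ)/def2-SVP the barrier, counted from the separated molecules, rises by 4.6 kcal/mol; both barriers are in electronic energy in the gas phase.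

Next comes another method in two basis sets, beginning with M06-2X/6-31G(d). The saddle point there carries a 16.9 kcal/mol barrier in electronic energy above the separated molecules at M06-2X/6-31G(d)//B3LYP-D3(BJ)/def2-SVP in the gas phase. The two sides of the step are separated by a reaction energy of -37.8 kcal/mol in electronic energy between the separate, relaxed molecules of the two sides at M06-2X/6-31G(d)//B3LYP-D3(BJ)/def2-SVP in the gas phase. From B3LYP-D3(BJ)/def2-SVP to M06-2X/6-31G(d)//B3LYP-D3(BJ)/def2-SVP the barrier, counted from the separated molecules, rises by 2.2 kcal/mol; both barriers are in electronic energy in the gas phase.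

The other basis set of that pair gives M06-2X/6-311+G(d,p). On the same saddle point, this single point yields a 19.6 kcal/mol barrier in electronic energy above the separated molecules at M06-2X/6-311+G(d,p)//B3LYP-D3(BJ)/def2-SVP in the gas phase. The whole step stands at a reaction energy of -32.4 kcal/mol in electronic energy between the separate, relaxed molecules of the two sides at M06-2X/6-311+G(d,p)//B3LYP-D3(BJ)/def2-SVP in the gas phase. From B3LYP-D3(BJ)/def2-SVP to M06-2X/6-311+G(d,p)//B3LYP-D3(BJ)/def2-SVP the barrier, counted from the separated molecules, rises by 4.9 kcal/mol; both barriers are in electronic energy in the gas phase.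

The list closes with yet another method, PBE0-D3(BJ)/def2-TZVP. Its single point on the saddle point yields a 16.2 kcal/mol barrier in electronic energy above the separated molecules at PBE0-D3(BJ)/def2-TZVP//B3LYP-D3(BJ)/def2-SVP in the gas phase. For the step from one side to the other, it has a reaction energy of -34.6 kcal/mol in electronic energy between the separate, relaxed molecules of the two sides at PBE0-D3(BJ)/def2-TZVP//B3LYP-D3(BJ)/def2-SVP in the gas phase. From B3LYP-D3(BJ)/def2-SVP to PBE0-D3(BJ)/def2-TZVP//B3LYP-D3(BJ)/def2-SVP the barrier, counted from the separated molecules, rises by 1.5 kcal/mol; both barriers are in electronic energy in the gas phase.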